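`CC[N+:7](=[CH2:4])[O-:3].C[N:1]=[CH2:9]`

Which bonds have to be made and broken here: C4-N1, O3-C9, C4-N7, N1-C9? You can read them off this drawing: `CC[N+:7](=[CH2:4])[O-:3].C[N:1]=[CH2:9]>>CC[N:7]1[CH2:4][N:1](C)[CH2:9][O:3]1`. The step drawn here, read from left to right, is a 1,3-dipolar cycloaddition of a nitrone to an imine. What do you have on the left? The nitrone `[CH2:4]=[N+:7]([O-:3])CC` has a methylene carbon, C4, double-bonded to N7; N7 carries the ethyl group and O3, with a formal plus charge on N7 and a formal minus charge on O3. The second molecule, the imine `[CH2:9]=[N:1]C`, has a methylene carbon, C9, double-bonded to N1, and N1 carries a methyl group. And on the right? The product `CC[N:7]1[CH2:4][N:1](C)[CH2:9][O:3]1` is a five-membered ring without formal charges, and you walk round it as O3, N7, C4, N1, C9. C4-N1 forms, and O3-C9 forms. C4-N7 drops to a single bond, and N1-C9 drops to a single bond. Which atom leaves? None: you find every atom of both molecules in the ring product. The energies are electronic, in the gas phase; only the level of the energy changes: the geometries are those of B3LYP-D3(BJ)/def2-SVP; by reaction energy is meant the difference between the separate, relaxed molecules of the two sides. For this step the calculation gives a reaction energy of -23.1 kcal/mol at B3LYP-D3(BJ)/def2-SVP and of -26.7 kcal/mol at ωB97M-V/def2-TZVP; the shift is -3.6 kcal/mol. In this class, with 73 steps counted, shifts run from -5.4 kcal/mol to -1.5 kcal/mol in eight cases of ten, with a median of -2.9 kcal/mol; this step is among those counted and lies inside that span. For a further step of this class, the estimate of the reaction energy at ωB97M-V/def2-TZVP is the value at B3LYP-D3(BJ)/def2-SVP less 2.9 kcal/mol, give or take 2.5 kcal/mol (how far the span above reaches from its median); the margin is on the shift between the two levels alone, not on how accurate either level is. For this step the rule yields -23.1 kcal/mol less 2.9 kcal/mol, that is -26.0 kcal/mol, against -26.7 kcal/mol at ωB97M-V/def2-TZVP, a gap of 0.7 kcal/mol, inside the margin.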